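Which bonds change in the step `C[CH:3]([OH:5])[O:9][C:8](=O)O>>C[CH:3]=[O:9].O=[C:8](O)[OH:5]`, and how large is its barrier?

As drawn, C3 of the reactant `C[CH:3]([OH:5])[O:9][C:8](=O)O` carries a methyl group, one hydrogen, the hydroxyl oxygen O5 and the bridging oxygen O9, so two oxygens stand on this carbon. C8, at the other side of O9, carries a doubly bonded oxygen and a hydroxyl group, neither of them labelled, so three oxygens stand on it, O9 included. These two carbons and the two oxygens O5 and O9 are the reacting atoms of the step. Steps of two public data sets, computed anew, with the same pattern of forming, breaking and order-changing bonds between the same elements make up its class.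

In the reactant, O5 is linked to C8 by way of C3 and O9, a path of three bonds. All three species are neutral as drawn, with no formal charge on any atom. One molecule gives two in this step: one bond forms, two bonds break, and one bond gains double-bond character. C3-O5 breaks, and the hydroxyl oxygen leaves C3 with its hydrogen. C8-O5 forms, and this oxygen is now bound to C8. C8-O9 breaks, which parts the two carbons. C3-O9 rises to a double bond. The methyl group and the hydrogen on C3 stay where they are, as do the doubly bonded oxygen and the unlabelled hydroxyl group on C8. The products are acetaldehyde, `C[CH:3]=[O:9]`, and carbonic acid, `O=[C:8](O)[OH:5]`, which has O5 as a hydroxyl oxygen on C8. At the saddle point, the reacting atoms C3, O5, C8 and O9 form a ring of four atoms.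

Barriers from the minimum at the reactant end of the path, in electronic energy, in the gas phase, on geometries optimised at B3LYP-D3(BJ)/def2-SVP. 53.9 kcal/mol at B3LYP/def2-SVP, 53.8 kcal/mol at B3LYP-D3(BJ)/def2-SVP: this step's barrier moves by -0.1 kcal/mol between the two. Its class, 112 steps computed alike, has a median of -0.7 kcal/mol for that change, with eight of ten from -1.5 kcal/mol to -0.1 kcal/mol: this step lies at the upper edge of that span. The barrier at B3LYP/def2-SVP with the class's median added came within 0.8 kcal/mol of the barrier at B3LYP-D3(BJ)/def2-SVP in eight of ten or more of these steps: allow for as much on a next step of the class. For this step too the sum came within the allowance: 53.2 kcal/mol, 0.6 kcal/mol from its barrier at B3LYP-D3(BJ)/def2-SVP; with nothing added the two barriers lie 0.1 kcal/mol apart; this step is itself among the 112 steps counted.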